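The propanoyl member: `CCC(=O)/[CH:4]=[CH:1]/[CH2:8][N+:2](C)(C)[O-:7]>>CCC(=O)[C@H:4]([CH:1]=[CH2:8])[O:7][N:2](C)C`

The cyclopropyl member: `C[N+:2](C)([O-:7])[CH2:8]/[CH:1]=[CH:4]/C1CC1>>C[N:2](C)[O:7][C@@H:4](C1CC1)[CH:1]=[CH2:8]`

Taken from left to right as drawn, each of the two reactions is a [2,3]-Meisenheimer rearrangement of an allylic amine oxide.

Same in both, left-hand side: N2, with its two methyl groups and O7, is bonded to the methylene carbon C8; C8 is joined to C1, and C1 is double-bonded to C4. N2 carries a formal positive charge, O7 a formal negative one. Same in both, right-hand side: one uncharged molecule, with O7 linking N2 to C4 and with C1 and C8 forming a terminal vinyl unit on C4.

Note to self on the bond changes, which are identical for the two: the C4-O7 bond forms and the C8-N2 bond breaks. Along the carbon chain, C1-C8 rises to a double bond and C4-C1 drops to a single bond.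

The one thing changed is the group on C4. The propanoyl member has a propanoyl group there, bonded through its carbonyl carbon; the cyclopropyl member has a cyclopropyl group, bonded through a carbon of its three-membered ring. On the left-hand side this group stands directly on C4, an atom whose bonds change, and C1 separates C4 from C8. On the right-hand side it stands on that same C4, now bonded to O7 as well.

The level B3LYP-D3(BJ)/def2-SVP and the gas phase are common to the four reaction energies; two reaction energies within 1.0 kcal/mol of each other are too close to call; otherwise the more negative one is named as the lower; for both members the reaction energy is taken between the reactant and the product, each at its lowest located minimum, right-hand side less left-hand side; structures are not part of the comparison: reactants and products are those of B3LYP-D3(BJ)/def2-SVP, and so are the harmonic frequencies; in the free energies the temperature is 298.15 K and each molecule is an ideal gas at 1 atm.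

In electronic energy the reaction energy of the propanoyl member is -12.7 kcal/mol and that of the cyclopropyl member -14.2 kcal/mol; the cyclopropyl member's reaction energy is the lower of the two, by 1.5 kcal/mol.

For the reaction energy in free energy the calculation returns -14.9 kcal/mol for the propanoyl member and -15.9 kcal/mol for the cyclopropyl member; neither is named as the lower, since 1.0 kcal/mol is too close to call.

The cyclopropyl member's reaction energy less the propanoyl member's equals the energy of an exchange on paper, in which the cyclopropyl member's reaction runs forwards and the propanoyl member's backwards.

The shifts from electronic energy to free energy are -2.2 kcal/mol (the propanoyl member) and -1.7 kcal/mol (the cyclopropyl member); the difference between the two changes by 0.5 kcal/mol, from -1.5 kcal/mol to -1.0 kcal/mol.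

From 81 reactions of this class 128 pairs were formed and counted: the median shift of a reaction energy is 1.8 kcal/mol in size, the median change of a difference 0.4 kcal/mol; eight in ten differences change by 0.8 kcal/mol or less; a lower member can be named in electronic energy in 81 pairs: in free energy the same member is lower in 70, the other in none, and the call is too close in 11; this pair is one of the pairs counted for the class.

Given a further pair from this class, the difference in electronic energy serves as the estimate in free energy, to within 0.8 kcal/mol eight times out of ten; in 70 of the 81 ranked pairs the lower member stays the same; single reaction energies are shifted at least twice as much, 1.8 kcal/mol against 0.4 kcal/mol in the median; the 0.8 kcal/mol reflects how the differences scatter, not how accurate the harmonic treatment is.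

This pair's own difference changes by 0.5 kcal/mol between the two settings, within the rule's 0.8 kcal/mol; the cyclopropyl member lies lower in electronic energy, while in free energy no lower member can be named.

How often such an estimate holds was counted on some computed cases of the class; for further cases it may hold less often.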